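`C/[C:8](O[CH:4](C)C)=[CH:1]\[NH2:9]`

Student: How high is the barrier for this loss of dihydrogen, and how does the number depend on the level at which it is evaluated?

Tutor: Begin with the bonds. C4-H4 breaks and N9-H9 breaks. H4-H9 forms, which gives the dihydrogen molecule, and C4-C8 forms. The labelled reactant is `C/[C:8](O[CH:4](C)C)=[CH:1]\[NH2:9]`. C4 is the carbon of the isopropyl group that bears H4 and is bonded to the ether oxygen. C8 is the alkene carbon on the other side of that same oxygen, and it also carries a methyl group. C1 is the second alkene carbon, and it holds the amino group with N9 and H9.

Now read the products, `[H]/[N:9]=[CH:1]/[C:8]1(C)O[C:4]1(C)C` and `[H][H]`. C4 and C8 are both bonded to the oxygen, so the new bond between them closes a ring of three atoms. C8-C1 drops to a single bond, and N9-C1 rises to a double bond. The whole change is `C/[C:8](O[CH:4](C)C)=[CH:1]\[NH2:9]>>[H]/[N:9]=[CH:1]/[C:8]1(C)O[C:4]1(C)C.[H][H]`.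

At the saddle point the reacting atoms form a ring of six atoms: H4, C4, C8, C1, N9 and H9.

Two questions are open. How high is the saddle point above the reactant? And which number does each level of theory attach to it? The saddle point and the minima on both sides of it were optimised at B3LYP-D3(BJ)/def2-SVP, and every other level is a single point on those structures.

A word on conventions: what follows is electronic energy at B3LYP-D3(BJ)/def2-SVP in the gas phase wherever nothing else is named, with each barrier counted from the minimum at the reactant end of the path.

For the geometry's own level the calculation finds a barrier in electronic energy above the minimum at the reactant end of the path at B3LYP-D3(BJ)/def2-SVP in the gas phase that comes to 91.6 kcal/mol. The same path comes with a reaction energy in electronic energy between the minima at the two ends of the path at B3LYP-D3(BJ)/def2-SVP in the gas phase that comes to 33.0 kcal/mol.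

Now to the other levels, one name after another. On the same geometries we meet a barrier in electronic energy above the minimum at the reactant end of the path at B3LYP/def2-SVP//B3LYP-D3(BJ)/def2-SVP in the gas phase that comes to 95.1 kcal/mol. Beside that number stands a statement of its own: at B3LYP-D3(BJ)/def2-SVP, in electronic energy, the D3(BJ) dispersion term lowers the barrier, counted from the minimum at the reactant end of the path, by 3.4 kcal/mol. The two ends of the path are then separated by a reaction energy in electronic energy between the minima at the two ends of the path at B3LYP/def2-SVP//B3LYP-D3(BJ)/def2-SVP in the gas phase that comes to 33.9 kcal/mol.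

Then comes the next level by name. Here we have a barrier in electronic energy above the minimum at the reactant end of the path at M06-2X/def2-TZVP//B3LYP-D3(BJ)/def2-SVP in the gas phase that comes to 94.8 kcal/mol. As for the shift, set against B3LYP-D3(BJ)/def2-SVP, M06-2X/def2-TZVP//B3LYP-D3(BJ)/def2-SVP raises the barrier, counted from the minimum at the reactant end of the path, by 3.2 kcal/mol, both in electronic energy in the gas phase. The companion number is a reaction energy in electronic energy between the minima at the two ends of the path at M06-2X/def2-TZVP//B3LYP-D3(BJ)/def2-SVP in the gas phase that comes to 29.8 kcal/mol.

One level remains. Its single points on those geometries provide a barrier in electronic energy above the minimum at the reactant end of the path at ωB97M-V/def2-TZVP//B3LYP-D3(BJ)/def2-SVP in the gas phase that comes to 94.5 kcal/mol, along with a reaction energy in electronic energy between the minima at the two ends of the path at ωB97M-V/def2-TZVP//B3LYP-D3(BJ)/def2-SVP in the gas phase that comes to 29.5 kcal/mol. As for its shift, set against B3LYP-D3(BJ)/def2-SVP, ωB97M-V/def2-TZVP//B3LYP-D3(BJ)/def2-SVP raises the barrier, counted from the minimum at the reactant end of the path, by 2.9 kcal/mol, both in electronic energy in the gas phase.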